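`C[C:1]1(C)[CH:2]=[CH:8][C:9](c2ccc(Br)cc2)=[CH:4][S:7]1`

Two methyl groups sit on C1, the saturated ring carbon bonded to sulfur, and a para-bromophenyl group sits on C9 in the reaction `C[C:1]1(C)[CH:2]=[CH:8][C:9](c2ccc(Br)cc2)=[CH:4][S:7]1>>C[C:1](C)=[CH:2]/[CH:8]=[C:9](/c1ccc(Br)cc1)[CH:4]=[S:7]`. The reactant is a six-membered ring of five carbons and one sulfur, in which S7 is joined to C1 and C4, and C2-C8 and C9-C4 are the two carbon-carbon double bonds. C1 carries no hydrogen. Its neighbour C2 carries one hydrogen, as do C8 and C4, the ring carbon next to sulfur on the other side. The aryl group on C9 stands between C8 and C4. In the ring opening, S7-C1 breaks. In the same step, C1-C2 rises to a double bond, C2-C8 drops to a single bond, C8-C9 rises to a double bond, C9-C4 drops to a single bond and S7-C4 rises to a double bond. The product is an open-chain thioaldehyde: S7 is now a terminal atom bonded to C4 alone, and C1 has left the ring to become the end carbon of a carbon-carbon double bond. A card (a summary in numbers, counted over reactions of one class) of this reaction's class rests on 37 reactions that we have computed ourselves; each is, as drawn, a six-electron ring opening of a 2H-thiopyran, in which the bond from sulfur to the saturated ring carbon breaks, to an open-chain thiocarbonyl compound with a cis middle double bond; without exception they start from 2,2-dimethyl-2H-thiopyran, a 2,2-dimethyl-2H-thiopyran with one further group at position 3, 4, 5 or 6, or a 2H-thiopyran whose only group stands at position 6. At ωB97M-V/def2-TZVP//B3LYP-D3(BJ)/def2-SVP in the gas phase, all energies are electronic; a barrier counts from the minimum at the reactant end of the path. The barriers on the card centre on a median of 31.6 kcal/mol and, for eight of ten, stay between 30.2 kcal/mol and 32.4 kcal/mol. The card checks itself: one member is left out and estimated by the median of the rest, and so each in turn; the mean miss is 1.2 kcal/mol, and 89% of the members are met within two kcal/mol. The other members' median gives this reaction 31.5 kcal/mol. This reaction's own calculation finds a barrier of 32.0 kcal/mol. This barrier lies inside the span in which eight of ten of the card's barriers lie. At 0.5 kcal/mol too low, the estimate's miss is smaller than the card's mean error of 1.2 kcal/mol. At the saddle point, eight of ten of the card's reactions show S7-C1 at 2.61 Å to 2.70 Å; estimate 2.65 Å, calculation 2.68 Å.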